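In the step `CCC(=O)c1ccc[c:2]([O:7][C:8](SC)=[S:9])c1>>CCC(=O)c1ccc[c:2]([S:9][C:8](SC)=[O:7])c1`, where between reactant and product does the transition state lie for C2, the ring carbon that exchanges O7 for S9?

As drawn, from left to right, this step is a 1,3 shift of an aryl group from oxygen to sulfur in O-aryl thiono compounds.

The drawing fixes what has to change. In the reactant, C2 belongs to a benzene ring and carries O7, which is joined to C8; C8 bears a methylthio group and is double-bonded to S9. An ethyl ketone group stands meta to C2 on the same ring, and as drawn its bonds stay as they are. The bond C2-S9 forms and the bond C2-O7 breaks. Within the thiocarbonyl unit, O7-C8 rises to a double bond and C8-S9 drops to a single bond, while the methylthio group stays on C8. So the aryl carbon has to pass from one end of the O7-C8-S9 unit to the other. Three questions are open: how long are the two bonds at C2 at the saddle point, how far has each come, and what does the passage cost?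

The two ends of the path have C2-O7 at 1.39 Å at the reactant end of the path and C2-S9 at 1.79 Å at the product end of the path. Between these ends, the optimised saddle point has lengths of 2.31 Å for C2-S9 and 1.86 Å for C2-O7 at the transition state. Lengths of two different bonds leave the comparison open, so which of them has come further?

By bond order is meant the Wiberg bond order in the IAO basis, by charge the IAO charge, at B3LYP-D3(BJ)/def2-SVP. The structure has a bond order of 0.52 for C2-S9 at the transition state and a bond order of 0.42 for C2-O7. In terms of progress, C2-S9 has covered 51% of the way to its product bond order, and C2-O7 has covered 55% of the way to its product bond order. At the transition state, C2-O7 and C2-S9 are about equally far along. The calculation assigns a synchronicity of 0.96 at the transition state. On average the two forming and breaking bonds stand at 53% of their change in bond order at the transition state, and this is a central transition state. The path has a single stage. Around C8, the saddle point shows a bond order of 1.42 for O7-C8 at the transition state and a bond order of 1.32 for C8-S9.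

Which of O7 and S9 carries the charge, and how does it change on the way up? For oxygen, the comparison is -0.29 e on O7 at the reactant end of the path against -0.37 e on O7 at the transition state. For sulfur, it is -0.15 e on S9 at the reactant end of the path against -0.04 e on S9 at the transition state.

How high is the passage, and where does it end? Unless something else is named, barriers are counted from the reactant at its lowest located minimum and given in electronic energy, in the gas phase, at ωB97M-V/def2-TZVP//B3LYP-D3(BJ)/def2-SVP. The calculation finds a barrier of 41.1 kcal/mol at ωB97M-V/def2-TZVP//B3LYP-D3(BJ)/def2-SVP in the gas phase, in electronic energy, above the reactant at its lowest located minimum. The step ends with a -15.2 kcal/mol reaction energy at ωB97M-V/def2-TZVP//B3LYP-D3(BJ)/def2-SVP in the gas phase, in electronic energy, between the reactant and the product, each at its lowest located minimum.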